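Take the groups on and next to the reacting atoms, and read them off the drawing: `c1ccc([C:3]#[N+:5][CH2-:2])cc1.FC(F)C[C:7]#[CH:4]>>FC(F)C[C:7]1=[CH:4][C:3](c2ccccc2)=[N:5][CH2:2]1`. The step drawn here, read from left to right, is a 1,3-dipolar cycloaddition of a nitrile ylide to an alkyne. What does each molecule bring? In the ylide a phenyl group sits on C3, and a carbon-nitrogen triple bond links C3 to N5, which bears a positive formal charge. N5 is bonded in turn to C2, a methylene end with two hydrogens and a negative formal charge. The alkyne is a terminal one: C4 carries one hydrogen, and C7 carries a methylene group whose neighbouring carbon holds two fluorines and one hydrogen. Which end meets which? The phenyl-bearing C3 bonds to the terminal C4, and C3-C4 is a new bond. The methylene end C2 bonds to the substituted C7, and C2-C7 forms. C4-C7, triple in the alkyne, drops to a double bond. The carbon-nitrogen triple bond of the ylide is drawn as a double bond in the product, and the product carries no formal charges. How large is the ring in `FC(F)C[C:7]1=[CH:4][C:3](c2ccccc2)=[N:5][CH2:2]1`? It has five atoms: C2, N5, C3, C4 and C7, in that order, with C7 joined back to C2. No structure was relaxed in a solvent model: each such model acts on the gas-phase geometries as they are; barriers are heights above the separated molecules; one level serves throughout, B3LYP-D3(BJ)/def2-SVP, and the energies are electronic. This step's barrier stands at 5.2 kcal/mol in the gas phase and at 6.0 kcal/mol in a conductor-like polarizable continuum model of toluene; that makes a shift of +0.8 kcal/mol. Looking at all 305 counted steps of this class, the shifts centre on a median of +1.0 kcal/mol, with eight of ten inside +0.6 kcal/mol to +1.4 kcal/mol; this step is one of the counted; it lies within that span. Turning to a further step of this class, the barrier in the conductor-like model of toluene is estimated as the one in the gas phase plus 1.0 kcal/mol, the margin being 0.4 kcal/mol, the farthest that the span runs from its median; such a margin leaves the continuum model's own error aside. For the step at hand, 5.2 kcal/mol plus 1.0 kcal/mol gives 6.2 kcal/mol; the barrier computed in the conductor-like model of toluene is 6.0 kcal/mol, and that leaves 0.2 kcal/mol, inside the margin; without the 1.0 kcal/mol of the rule the gap is 0.8 kcal/mol.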